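`C/[N+:7]([CH2-:6])=[CH:1]/[C:3](C)=O.C/[CH:4]=[CH:9]/C`

How far does the barrier move when the methyl on C9 of the alkene becomes a hydroxymethyl group?

Notes to self, starting from the drawing. The reaction of the methyl member: `C/[N+:7]([CH2-:6])=[CH:1]/[C:3](C)=O.C/[CH:4]=[CH:9]/C>>C[N:7]1[CH2:6][C@@H:9](C)[C@H:4](C)[C@H:1]1[C:3](C)=O`. The partner with the charged nitrogen is the same in both members, `C/[N+:7]([CH2-:6])=[CH:1]/[C:3](C)=O`: a methylene end C6, then N7, then C1, which carries the carbonyl carbon C3. The alkene is `C/[CH:4]=[CH:9]/C` in the methyl member and `C/[CH:4]=[CH:9]/CO` in the hydroxymethyl member. Two bonds form, C1-C4 and C6-C9, and C4-C9 and C1-N7 each drop to a single bond. The varied group therefore sits directly on an atom that gains a bond, and C4 keeps its methyl in both members.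

Open questions. What happens to the barrier? Does the bond closing on C9 respond to the swap? Does C1-C4, at the other alkene carbon, respond too? Do the two new bonds stay as even with each other as they were? And where does the step end?

The barrier comes up straight away. Unless the sentence names something else, read every energy as electronic energy at ωB97M-V/def2-TZVP on geometries from B3LYP-D3(BJ)/def2-SVP in the gas phase and every barrier as measured from the separated molecules. In the calculation, from the methyl member to the hydroxymethyl member the barrier in electronic energy above the separated molecules at ωB97M-V/def2-TZVP//B3LYP-D3(BJ)/def2-SVP in the gas phase goes down by 5.2 kcal/mol, from 8.1 kcal/mol to 2.9 kcal/mol.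

Now the two transition states. The bond orders are of Wiberg's kind, in the IAO basis, at B3LYP-D3(BJ)/def2-SVP. C6-C9 is the bond to look at to begin with, as it closes on the carbon bearing the group, and then C1-C4. Taking the progress of these bonds in the two members side by side, the two members are about the same in the mean share of their change in bond order that the two forming bonds have made, the share of its change in bond order that C1-C4 has made and the share of its change in bond order that C6-C9 has made, all at the transition state.

Inside the hydroxymethyl member the two bonds can be compared directly: at the transition state of the hydroxymethyl member, C6-C9 is further along than C1-C4.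

How evenly do the two bonds change? For this pair, the synchronicity at the transition state of the methyl member, 0.77, is larger than that at the transition state of the hydroxymethyl member, 0.69.

Where do the saddle points sit on the path? Here the transition state is early in both members.

Then the far end of the step, the finished ring. In the calculation, the reaction energy in electronic energy between the separate, relaxed molecules of the two sides at ωB97M-V/def2-TZVP//B3LYP-D3(BJ)/def2-SVP in the gas phase for the hydroxymethyl member, -59.3 kcal/mol, is lower than that for the methyl member, -56.7 kcal/mol.

Last check: how far does the effect hang on the level? At the level of the geometries, the barrier in electronic energy above the separated molecules at B3LYP-D3(BJ)/def2-SVP in the gas phase for the methyl member, 3.9 kcal/mol, is higher than that for the hydroxymethyl member, -3.8 kcal/mol.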